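`[CH:8]#[N+:4][NH-:3].C[C:2](C)=[CH:7]C#N>>C[C:2]1(C)[CH:8]=[N:4][NH:3][C@@H:7]1C#N`

The reactant side as drawn holds two molecules: a three-atom chain of carbon, nitrogen and nitrogen with formal charges on both nitrogens, and an alkene that carries two methyl groups on one carbon and a cyano group on the other. Partner A is `[CH:8]#[N+:4][NH-:3]`, which bears N3, N4 and C8, and partner B is `C[C:2](C)=[CH:7]C#N`, which bears C2 and C7. Two bonds form, C8-C2 and N3-C7, and a five-membered ring closes. For the starting point of the computed path, the reactant end of the path is one complex in which the two partners lie side by side.

The Wiberg bond orders (IAO basis, at B3LYP-D3(BJ)/def2-SVP) of the bonds that change, each at the reactant end of the path, at the transition state and at the product end: C8-C2 0.00, 0.31, 0.97; N3-C7 0.00, 0.20, 0.97; C8-N4 2.17, 2.12, 1.86; C2-C7 1.75, 1.50, 0.94; N4-N3 1.63, 1.51, 1.10.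

C8-C2 joins the terminal carbon of the chain to the alkene carbon that bears the two methyl groups. In the mode that belongs to the single imaginary frequency of 406i cm-1 at the transition state, C8-C2 has the largest share of the stretching of the two forming bonds: 73%. Partner A is drawn with a triple bond at C8, and partner B with a double bond at C2-C7; in the calculation, to reach its shape at the transition state partner A needs 11.4 kcal/mol of electronic energy and partner B 7.5 kcal/mol at B3LYP-D3(BJ)/def2-SVP in the gas phase: the larger part of the distortion is partner A's. Between the cyano alkene and the chain the calculation finds an electronic interaction energy of -13.8 kcal/mol between the two distorted partners at the transition state at B3LYP-D3(BJ)/def2-SVP in the gas phase.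

Atom by atom, the IAO charge, at B3LYP-D3(BJ)/def2-SVP, in e at the reactant end of the path, the transition state, the product end: C8 -0.28, -0.13, -0.05; N4 0.18, 0.10, -0.16; N3 -0.37, -0.33, -0.27; C2 0.11, 0.06, 0.03; C7 -0.23, -0.22, -0.05.

C8 is the carbon at the end of the chain; it bears one hydrogen and is bonded to the positively drawn nitrogen N4. At this atom, on the way to the transition state C8 has become more positive by 0.15 e: the largest such shift among the labelled atoms. The larger part of the shift in charge on the labelled atoms takes place after the transition state. Two of the changing bonds end at C8, the one to N4 and the new one to C2. The Wiberg orders of an atom's own changing bonds, summed at the reactant end of the path, then at the transition state, then at the product end: C8 (C8-C2 and C8-N4): 2.17, 2.43, 2.83, with a value at the transition state that is neither its lowest nor its highest by as much as 0.10.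

For the ring closure at C8-C2 and N3-C7 the computed path has a barrier of 8.9 kcal/mol in electronic energy above the separated molecules at ωB97M-V/def2-TZVP//B3LYP-D3(BJ)/def2-SVP in the gas phase.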